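`Fc1cccc([C@@H:2]([CH2:9][CH:5]=[CH2:4])[CH:1]=[CH2:6])c1`

How high is the barrier of this step, and how far does the number differ from one level of theory to the next?

Let us begin with the ring of atoms in which the bonds change: at the saddle point the reacting atoms C4, C5, C9, C2, C1 and C6 form a ring of six atoms, in a boat shape. To see where those atoms come from, look at the reactant, `Fc1cccc([C@@H:2]([CH2:9][CH:5]=[CH2:4])[CH:1]=[CH2:6])c1`. C2 carries the fluorinated benzene ring, one hydrogen and two carbon arms. One arm is C1 and C6, joined by a double bond. The other arm is C9, C5 and C4. C9 is a methylene carbon bonded to C2 and C5, and C5 and C4 are joined by a double bond. The two chain ends, C6 and C4, are the atoms that meet. Now look at the product, `Fc1cccc(/[CH:2]=[CH:1]\[CH2:6][CH2:4][CH:5]=[CH2:9])c1`. C4-C6 forms and C9-C2 breaks. C5-C9 rises to a double bond and C2-C1 rises to a double bond, while C4-C5 drops to a single bond and C1-C6 drops to a single bond. The benzene ring and its fluorine stand outside the six reacting atoms.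

As drawn, from left to right, this step is a Cope rearrangement.

The saddle point and the minima on both sides were optimised at B3LYP-D3(BJ)/def2-SVP, and each other level is a single point on those structures. That leaves three questions open. What barrier does each level give for this one saddle point? What reaction energy does each level give? How far does each barrier lie from the one at the level of the optimisation? We will take them in that order, one level at a time.

One convention comes first: energies are given in electronic energy at B3LYP-D3(BJ)/def2-SVP in the gas phase, unless something else is named, and a barrier is counted from the reactant at its lowest located minimum.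

Our reference for the climb from the reactant is a barrier in electronic energy above the reactant at its lowest located minimum at B3LYP-D3(BJ)/def2-SVP in the gas phase that comes to 37.9 kcal/mol. The first single point gives a barrier in electronic energy above the reactant at its lowest located minimum at M06-2X/6-31G(d)//B3LYP-D3(BJ)/def2-SVP in the gas phase that comes to 44.9 kcal/mol. The second single point delivers a barrier in electronic energy above the reactant at its lowest located minimum at PBE0-D3(BJ)/def2-TZVP//B3LYP-D3(BJ)/def2-SVP in the gas phase that comes to 41.0 kcal/mol. The third single point yields a barrier in electronic energy above the reactant at its lowest located minimum at ωB97X-D/def2-TZVP//B3LYP-D3(BJ)/def2-SVP in the gas phase that comes to 47.2 kcal/mol.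

Now turn to the far end of the step, where the product stands against the reactant. Here the reference is a reaction energy in electronic energy between the separate, relaxed molecules of the two sides at B3LYP-D3(BJ)/def2-SVP in the gas phase that comes to -4.3 kcal/mol. The first single point gives a reaction energy in electronic energy between the separate, relaxed molecules of the two sides at M06-2X/6-31G(d)//B3LYP-D3(BJ)/def2-SVP in the gas phase that comes to -3.8 kcal/mol. The second delivers a reaction energy in electronic energy between the separate, relaxed molecules of the two sides at PBE0-D3(BJ)/def2-TZVP//B3LYP-D3(BJ)/def2-SVP in the gas phase that comes to -3.6 kcal/mol. The third yields a reaction energy in electronic energy between the separate, relaxed molecules of the two sides at ωB97X-D/def2-TZVP//B3LYP-D3(BJ)/def2-SVP in the gas phase that comes to -2.8 kcal/mol.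

That brings us back to the barrier and your second question, taken in the same order of levels. To begin with, in electronic energy in the gas phase, the change from B3LYP-D3(BJ)/def2-SVP to M06-2X/6-31G(d)//B3LYP-D3(BJ)/def2-SVP raises the barrier, counted from the reactant at its lowest located minimum, by 7.0 kcal/mol. Next, in electronic energy in the gas phase, the change from B3LYP-D3(BJ)/def2-SVP to PBE0-D3(BJ)/def2-TZVP//B3LYP-D3(BJ)/def2-SVP raises the barrier, counted from the reactant at its lowest located minimum, by 3.1 kcal/mol. Finally, in electronic energy in the gas phase, the change from B3LYP-D3(BJ)/def2-SVP to ωB97X-D/def2-TZVP//B3LYP-D3(BJ)/def2-SVP raises the barrier, counted from the reactant at its lowest located minimum, by 9.3 kcal/mol.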